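A: Start with the drawn reactant, `CC(C[CH:3](C)C)[C:5](N)=[O:1]`. C3 carries two methyl groups, the hydrogen H3 and a methylene group. That methylene leads to a methine carbon with its own methyl group, and the methine is bonded to C5. C5 is the carbonyl carbon of a primary amide, with O1 and an amino group on it.

B: And the product?

A: `CC1C[C:3](C)(C)[C:5]1(N)[OH:1]`. C3-C5 forms, so a carbocycle of four carbons closes. C3-H3 breaks and O1-H3 forms, so the hydrogen ends up on oxygen. C5-O1 drops to a single bond, and C5 then bears a hydroxyl group and the amino group side by side.

B: Which atoms make up the ring at the transition state?

A: The reacting atoms C3, H3, O1 and C5, a ring of four atoms.

B: What would somebody say who sees the structures alone?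

A: A forecaster reasoned that the amide carbonyl would be a reluctant partner and that the small ring and the loss of amide conjugation would make the product costly. It reasoned that the transition state should therefore be late and product-like. The forecaster thought that the hydrogen would have to leave C3 before it could reach O1, so that C3-H3 should change before O1-H3. It expected C3-C5 to close in a distinct second phase, which would give a path in two stages over one saddle. The barrier was expected to be very high.

B: Then conventions, before any number.

A: For energies, barriers are counted from the minimum at the reactant end of the path; unless something else is named they are given in electronic energy, in the gas phase, at B3LYP-D3(BJ)/def2-SVP. For the bonds, by bond order is meant the Wiberg bond order in the IAO basis.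

B: How high is the top of the path?

A: The calculation finds a barrier of 87.1 kcal/mol in electronic energy above the minimum at the reactant end of the path at B3LYP-D3(BJ)/def2-SVP in the gas phase. A single-point energy on the same geometry gives a barrier of 88.8 kcal/mol in electronic energy above the minimum at the reactant end of the path at ωB97M-V/def2-TZVP//B3LYP-D3(BJ)/def2-SVP in the gas phase.

B: Against the estimate?

A: The blind forecast of 75.0 kcal/mol for the barrier in electronic energy above the minimum at the reactant end of the path at B3LYP-D3(BJ)/def2-SVP in the gas phase was 12.1 kcal/mol too low.

B: Where on the path does that top lie?

A: Within the stretch that matters, the transition state comes at 24% of the stretch of the path in which the bonds change. On its character, the blind forecast that the transition state would be late does not hold: judged by how far the bond changes have come, the transition state is central.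

B: Take me just past the saddle. I want to see where H3 stands between its two partners, and what separates the two carbons.

A: There, at 26% of the stretch of the path in which the bonds change the electronic energy at B3LYP-D3(BJ)/def2-SVP in the gas phase is 86.9 kcal/mol above the minimum at the reactant end of the path, with C3-C5 at 2.41 Å (bond order 0.26), O1-H3 at 1.03 Å (0.62), C3-H3 at 1.86 Å (0.16).

B: So to the sequence of the two bonds to hydrogen.

A: The blind forecast that C3-H3 would change before O1-H3 along the path does not hold: along the path C3-H3 and O1-H3 change together. Their midpoints are computed too: C3-H3 reaches half of its change at 17% of the stretch of the path in which the bonds change, and O1-H3 reaches half of its change at 20% of that stretch.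

B: And the carbon-carbon bond?

A: For that one, C3-C5 reaches half of its change at 37% of that stretch. At the saddle itself, at the transition state, C3-H3 is further along than C3-C5, and at the transition state, C3-C5 is less advanced than O1-H3.

B: Does that split the path into phases?

A: Regarding the shape, the blind forecast that the path would run in two stages does not hold: the path has a single stage.

B: One more point, further toward the product. What is left to watch is the distance between C3 and C5, with H3 sitting on oxygen.

A: On that side, at 74% of the stretch of the path in which the bonds change the electronic energy at B3LYP-D3(BJ)/def2-SVP in the gas phase is 67.1 kcal/mol above the minimum at the reactant end of the path, with C3-C5 at 2.09 Å (bond order 0.67), O1-H3 at 0.97 Å (0.85), C3-H3 at 2.47 Å (0.00).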